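The ring of `CN1[CH2:3][CH:6]=[C:2](c2ccc([N+](=O)[O-])cc2)[CH2:8]1` has five atoms. Its nitrogen carries a methyl group and stands between the two methylene carbons C3 and C8. C2 is bonded to C8, bears the para-nitrophenyl group and shares the ring double bond with C6. H3 sits on C3 and H8 on C8. As drawn, H3-C3 and C8-H8 break and H3-H8 forms. C3-C6 and C2-C8 gain double-bond character, and C6-C2 drops to a single bond in the ring of `Cn1ccc(-c2ccc([N+](=O)[O-])cc2)c1`.

The step drawn here, read from left to right, is a loss of dihydrogen from a five-membered ring (a 1,4-elimination across the ring).

The forecaster pictured one concerted transition state in which both carbon-hydrogen bonds would break as the bond between the two hydrogens was made. It reasoned that the barrier would come from two strong bonds being lost while the new bond and the aromatic ring would be only partly in place. The forecaster expected the ring nitrogen to ease the departure of the hydrogens and the five-membered ring to make the geometry of the hydrogen pair harder to reach. For the overall step the forecaster reasoned that the product would gain from its aromatic ring and from conjugation with the para-nitrophenyl group. It expected the trade of two carbon-hydrogen bonds for one hydrogen-hydrogen bond to cost energy. It argued that a five-membered aromatic ring should gain less than benzene. The forecaster concluded that the step should run mildly downhill.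

For the numbers, energies are given in electronic energy at ωB97M-V/def2-TZVP//B3LYP-D3(BJ)/def2-SVP in the gas phase, unless something else is named, and a barrier is counted from the reactant at its lowest located minimum. The climb to the saddle point comes out as a barrier in electronic energy above the reactant at its lowest located minimum at ωB97M-V/def2-TZVP//B3LYP-D3(BJ)/def2-SVP in the gas phase that comes to 47.7 kcal/mol. The blind forecast of 47.0 kcal/mol for the barrier in electronic energy above the reactant at its lowest located minimum at ωB97M-V/def2-TZVP//B3LYP-D3(BJ)/def2-SVP in the gas phase came out 0.7 kcal/mol too low, which counts as a hit. Across the whole step the calculation arrives at a 5.4 kcal/mol reaction energy in electronic energy between the separate, relaxed molecules of the two sides at ωB97M-V/def2-TZVP//B3LYP-D3(BJ)/def2-SVP in the gas phase. The blind forecast of -6.0 kcal/mol for the reaction energy in electronic energy between the separate, relaxed molecules of the two sides at ωB97M-V/def2-TZVP//B3LYP-D3(BJ)/def2-SVP in the gas phase came out 11.4 kcal/mol too low.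

A second starting point offers itself on the path, and from it comes a barrier in electronic energy above the minimum at the reactant end of the path at ωB97M-V/def2-TZVP//B3LYP-D3(BJ)/def2-SVP in the gas phase that comes to 47.7 kcal/mol.

The choice of method is the next variable. On the geometries optimised at B3LYP-D3(BJ)/def2-SVP, the saddle point's and those of the minima on both sides, the barrier in electronic energy above the reactant at its lowest located minimum in the gas phase comes to 45.4 kcal/mol at B3LYP-D3(BJ)/def2-SVP, 49.8 kcal/mol at M06-2X/6-31G(d), 49.3 kcal/mol at ωB97X-D/6-311+G(d,p), 49.0 kcal/mol at ωB97X-D/def2-TZVP and 47.7 kcal/mol at ωB97M-V/def2-TZVP. Each of these can be set against the method of the geometries. Going from B3LYP-D3(BJ)/def2-SVP to M06-2X/6-31G(d)//B3LYP-D3(BJ)/def2-SVP, in electronic energy in the gas phase, raises the barrier, counted from the reactant at its lowest located minimum, by 4.5 kcal/mol. In the same comparison, going from B3LYP-D3(BJ)/def2-SVP to ωB97X-D/6-311+G(d,p)//B3LYP-D3(BJ)/def2-SVP, in electronic energy in the gas phase, raises the barrier, counted from the reactant at its lowest located minimum, by 3.9 kcal/mol. The last such pair has a basis of its own: going from B3LYP-D3(BJ)/def2-SVP to ωB97X-D/def2-TZVP//B3LYP-D3(BJ)/def2-SVP, in electronic energy in the gas phase, raises the barrier, counted from the reactant at its lowest located minimum, by 3.6 kcal/mol.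

Continuum models of the surroundings enter at the end. Going from the gas phase to a conductor-like polarizable continuum model of acetonitrile at B3LYP-D3(BJ)/def2-SVP, in electronic energy, lowers the barrier, counted from the reactant at its lowest located minimum, by 1.1 kcal/mol, and going from the gas phase to the SMD (solvation model based on density) continuum model of acetonitrile at B3LYP-D3(BJ)/def2-SVP, in electronic energy, moves the barrier, counted from the reactant at its lowest located minimum, by 0.9 kcal/mol, which counts as about the same. Going from the gas phase to a conductor-like polarizable continuum model of toluene at B3LYP-D3(BJ)/def2-SVP, in electronic energy, moves the barrier, counted from the reactant at its lowest located minimum, by 0.6 kcal/mol, which counts as about the same, and going from the gas phase to the SMD (solvation model based on density) continuum model of toluene at B3LYP-D3(BJ)/def2-SVP, in electronic energy, moves the barrier, counted from the reactant at its lowest located minimum, by 0.3 kcal/mol, which counts as about the same.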